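Can you walk me through how this four-membered ring opens, and how high the climb is?

Gladly. Start with the drawing, and read it slowly: `CO[C@@:1]1(C2CC2)[CH:9]=[CH:8][C:6]1=O>>CO/[C:1](C1CC1)=[CH:9]\[CH:8]=[C:6]=O`. Take the left side. C1 carries two groups, a methoxy group and a cyclopropyl group, and it is also a member of the ring. Its ring neighbours are C6 and C9. C6 is the carbonyl carbon, with its oxygen joined by a double bond. C9 and C8 each carry one hydrogen and are joined to each other by the double bond of the ring, and C8 is joined to C6. The ring of this reactant has four atoms.

Now the right side. The ring is gone, and the four former ring carbons stand in an open chain, running C1, C9, C8, C6. The methoxy group and the cyclopropyl group still sit on C1, and the oxygen still sits on C6.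

Comparing the two sides tells you what has to change. C6-C1 breaks. C9-C1 rises to a double bond. C6-C8 rises to a double bond, so C6 ends up with two double bonds, one to C8 and one to oxygen. C8-C9 drops to a single bond.

The step drawn here, read from left to right, is an electrocyclic ring opening of a cyclobutenone to a vinylketene.

Now think through what a forecaster would say from these structures alone. The forecaster reasoned that all of this would be one concerted event. It expected one transition state and no intermediate, and it expected the path to run in one stage. It reasoned that the methoxy oxygen would feed its lone pair into the breaking bond as that bond stretched. The cyclopropyl ring should add further donation through its high-lying bent bonds. Those two groups should therefore ease the opening. The forecaster argued that a full carbon-carbon single bond would still have to be stretched. It guessed a figure for the barrier from that balance. The forecaster pictured a central transition state, with C6-C1 stretched and the ketene geometry not yet established.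

Now to the calculation, and two agreements on language come first. Unless something else is named, an energy here is an electronic energy at B3LYP-D3(BJ)/def2-SVP in the gas phase, and a barrier is counted from the minimum at the reactant end of the path. Also, by bond order is meant the Wiberg bond order in the IAO basis.

Along the path, the bond to keep watching is C6-C1, which joins the carbonyl carbon to the carbon bearing the methoxy and cyclopropyl groups. At 48% of the stretch of the path in which the bonds change the electronic energy at B3LYP-D3(BJ)/def2-SVP in the gas phase is 26.7 kcal/mol above the minimum at the reactant end of the path, with C6-C1 at 1.99 Å (bond order 0.57).

Where, then, is the top of the climb? The transition state lies at 62% of the stretch of the path in which the bonds change. And how high is that top? The calculation finds a barrier in electronic energy above the minimum at the reactant end of the path at B3LYP-D3(BJ)/def2-SVP in the gas phase that comes to 30.0 kcal/mol. Beside it stands a barrier in electronic energy above the minimum at the reactant end of the path at ωB97M-V/def2-TZVP//B3LYP-D3(BJ)/def2-SVP in the gas phase that comes to 35.1 kcal/mol.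

On the height of the climb, the blind forecast of 27.0 kcal/mol for the barrier in electronic energy above the minimum at the reactant end of the path at B3LYP-D3(BJ)/def2-SVP in the gas phase came out 3.0 kcal/mol too low. The blind forecast that the transition state would be central holds: judged by how far the bond changes have come, the transition state is central. Regarding the shape of the whole path, the forecast that the path would run in one stage holds: the path has a single stage.

Now go on beyond the top and look once more at the same ring bond. At 98% of the stretch of the path in which the bonds change the electronic energy at B3LYP-D3(BJ)/def2-SVP in the gas phase is 16.4 kcal/mol above the minimum at the reactant end of the path, with C6-C1 at 2.41 Å (bond order 0.11). At 98% of that stretch the path is not yet at its end: the energy there lies 25.4 kcal/mol above the minimum at the product end of the path. The step has a -9.0 kcal/mol reaction energy in electronic energy between the minima at the two ends of the path at B3LYP-D3(BJ)/def2-SVP in the gas phase.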